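`C[N-:3][N+:4]#[C:8]c1ccc(F)cc1.COC[C:7]#[CH:2]>>COC[c:7]1[c:8](-c2ccc(F)cc2)[n:4][n:3](C)[cH:2]1`

`C[N-:3][N+:4]#[C:8]c1ccc(F)cc1.c1csc([C:7]#[CH:2])c1>>C[n:3]1[n:4][c:8](-c2ccc(F)cc2)[c:7](-c2cccs2)[cH:2]1`

Taken from left to right as drawn, the one reaction is a 1,3-dipolar cycloaddition of a nitrile imine to an alkyne and so is the other.

The methoxymethyl member and the 2-thienyl member have the same nitrile imine on the left-hand side, `C[N-:3][N+:4]#[C:8]c1ccc(F)cc1`. In it a methyl group is bonded to N3, which bears the negative formal charge; N4 bears the positive formal charge and is triple-bonded to C8, and C8 carries a phenyl ring with fluorine at the para position. The other molecule on the left-hand side is in each case a terminal alkyne with a hydrogen on C2 and a substituent on C7: `[CH:2]#[C:7]COC` in the methoxymethyl member, `[CH:2]#[C:7]c1cccs1` in the 2-thienyl member. The right-hand side of each reaction is one molecule, `COC[c:7]1[cH:2][n:3](C)[n:4][c:8]1-c1ccc(F)cc1` in the methoxymethyl member and `C[n:3]1[cH:2][c:7](-c2cccs2)[c:8](-c2ccc(F)cc2)[n:4]1` in the 2-thienyl member, with a five-membered ring of N3, N4, C8, C7 and C2. Two bonds are new in both reactions: C8-C7 and N3-C2. No connection between atoms is gone: C8-N4 and C7-C2, triple bonds on the left-hand side, are double bonds on the right-hand side when the ring is drawn with alternating bonds, and the two formal charges are gone.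

The one changed group is the substituent on C7. In the methoxymethyl member it is bonded through its methylene carbon; in the 2-thienyl member it is a five-membered sulfur-containing ring bonded through the carbon next to sulfur. On the left-hand side this group is on C7, an atom of the triple bond C7-C2. On the right-hand side it is on the same atom, a ring carbon and one end of the new bond C8-C7.

Both reaction energies are defined alike: the difference between the separate, relaxed molecules of the two sides, with the left-hand side subtracted; lower means further towards the negative; at 1.0 kcal/mol or less apart, two reaction energies are too close to call; the same structures, optimised at B3LYP-D3(BJ)/def2-SVP, are used for both kinds of energy, and the harmonic frequencies come from that level; neither the level nor the medium changes: each number is a reaction energy at B3LYP-D3(BJ)/def2-SVP in the gas phase; the zero-point-corrected energy of a molecule is its electronic energy together with what its harmonic vibrations hold at absolute zero.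

In electronic energy the reaction energy of the methoxymethyl member is -115.1 kcal/mol and that of the 2-thienyl member -110.6 kcal/mol: the methoxymethyl member is lower in reaction energy by 4.5 kcal/mol.

The methoxymethyl member has a reaction energy of -109.0 kcal/mol in the zero-point-corrected energy, the 2-thienyl member one of -105.0 kcal/mol, so that the methoxymethyl member lies 4.0 kcal/mol lower.

The 2-thienyl member's reaction energy less the methoxymethyl member's equals the energy of an exchange on paper, in which the 2-thienyl member's reaction runs forwards and the methoxymethyl member's backwards.

The step from electronic energy to the zero-point-corrected energy changes the reaction energy of the methoxymethyl member by +6.1 kcal/mol and that of the 2-thienyl member by +5.6 kcal/mol; the difference between the two changes by 0.5 kcal/mol, from +4.5 kcal/mol to +4.0 kcal/mol.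

For this class the count runs over 114 pairs, which draw on 136 reactions: 0.2 kcal/mol is the median size of a difference's change, 5.7 kcal/mol that of a reaction energy's shift; in eight pairs out of ten the change is 0.3 kcal/mol or less; for the 87 pairs that can be ranked in electronic energy, the ranking in the zero-point-corrected energy is the same in 86, reversed in none and too close to call in 1; this pair was itself counted.

For a pair of the class that was not counted, the difference in electronic energy serves as the estimate in the zero-point-corrected energy, to within 0.3 kcal/mol eight times out of ten; the ranking is kept in 86 of 87 ranked pairs; single reaction energies are shifted at least twice as much, 5.7 kcal/mol against 0.2 kcal/mol in the median; the 0.3 kcal/mol reflects how the differences scatter, not how accurate the harmonic treatment is.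

In this pair the difference changes by 0.5 kcal/mol, outside the rule's 0.3 kcal/mol; the ranking is the same both times: the methoxymethyl member lies lower in electronic energy and in the zero-point-corrected energy.

How often such an estimate holds was counted on some computed cases of the class; for further cases it may hold less often.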